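How high is the barrier of the step `[NH:7]([CH:8]CC(C)C)C1C(=O)C(C(C)(C)C)=CC(C=1)=O.COC([CH:3]=[CH2:4])=O>>CC(C)(C1=CC(C=C(C1=O)[NH:7][C@H:8](CC(C)C)[CH2:4][CH:3]C(OC)=O)=O)C`, and how long is the forming C8-C4 bond at the saddle point?

The forecaster reasoned that a carbon-carbon pi bond traded for a sigma bond should make the step clearly exothermic. It reasoned that the transition state should therefore be early, with a long forming bond. The forecaster thought the radical at C8 would be nucleophilic because the lone pair of N7 could feed into the singly occupied orbital. It expected polar effects to help at C4, the electron-poor end of the acrylate. The forecaster argued that this help would be weakened because the lone pair should be partly drawn into the quinone ring. It expected the isobutyl group at C8 to add some pyramidalisation cost. The forecaster pictured the two partners bound to each other in the gas phase. It reasoned that this binding would be partly lost at the transition state, so the barrier should be greater than one counted from separated partners. The forecaster inferred its figure for the barrier from these points, and it inferred its figure for the C8-C4 distance from the early transition state.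

What happens here is an attack of a carbon radical on an alkene that bears an acceptor group.

Both geometries and energies stem from a neural network potential named OrbMol v2. Energies are gas-phase electronic energy, measured from the partners' complex.

The calculated step has a barrier that comes to 12.5 kcal/mol. The blind guess of 10.0 kcal/mol for the barrier came out 2.5 kcal/mol too low. Its energy balance shows a reaction energy of -9.5 kcal/mol between the minima at either end. One conformer and arrangement of the partners was followed, and a lower one is not ruled out.

Now the geometry, read from the structures as drawn. The step joins C8 to C4 in a new bond. C3 carries the ester group, and C8 carries the isobutyl group and N7. The drawn ring of the substrate has six atoms and bears two carbonyl groups and a tert-butyl group.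

In the reactants, the methyl acrylate has C4-C3 of length 1.33 Å at the reactant end of the path, and the substrate has C8-N7 measuring 1.29 Å at the start of the path. The computed product has C8-C4 measuring 1.55 Å at the path's end, alongside a C4-C3 distance of 1.48 Å in the path's last minimum and a C8-N7 distance of 1.46 Å at the product end of the path. The optimised transition state has C4-C3 measuring 1.36 Å in the transition state and a C8-N7 distance of 1.37 Å in the transition structure. Its new bond appears as a C8-C4 distance of 2.21 Å at the transition state. The guess of 2.25 Å for C8-C4 turned out 0.04 Å too long. The potential approximates ωB97M-V with def2-TZVPD.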